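The reaction as drawn is `Br[C:4]([CH:5]=[CH2:6])=[CH2:2].c1ccc(CC[CH:1]=[O:9])cc1>>Br[C:4]1=[CH:5][CH2:6][C@@H:1](CCc2ccccc2)[O:9][CH2:2]1`. The bromine sits on C4, which is bonded to the methylene end C2 and to C5, and C5 in turn carries the methylene end C6. The carbonyl carbon C1 bears one hydrogen and a phenylethyl chain, and O9 is its oxygen. In the product C6-C1 and C2-O9 are new bonds, so a ring of six atoms closes. C5-C4 rises to a double bond, while C6-C5, C4-C2 and C1-O9 each drop to a single bond. The bromine stays on C4.

As drawn, from left to right, this step is a hetero-Diels-Alder reaction of a diene with a heterodienophile.

From the structures alone, the forecaster reasoned that the aldehyde was not electron-poor and that the diene carried a bromine in place of an alkoxy or amino donor. It reasoned that neither partner was tuned to the other. The frontier orbital match should be modest, and the barrier should stand well above that of a well-matched all-carbon cycloaddition. The forecaster argued that two pi bonds would give way to two sigma bonds and a ring. The step should run downhill; the forecaster reasoned that the strong carbonyl pi bond would make it less so than its all-carbon counterpart.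

For the energies of this step, unless the sentence names something else, read every energy as electronic energy at ωB97M-V/def2-TZVP on geometries from B3LYP-D3(BJ)/def2-SVP in the gas phase and every barrier as measured from the separated molecules. The saddle point stands at a barrier of 28.2 kcal/mol at ωB97M-V/def2-TZVP//B3LYP-D3(BJ)/def2-SVP in the gas phase, in electronic energy, above the separated molecules. The blind forecast of 28.0 kcal/mol for the barrier in electronic energy above the separated molecules at ωB97M-V/def2-TZVP//B3LYP-D3(BJ)/def2-SVP in the gas phase proved 0.2 kcal/mol too low, which counts as a hit.

That figure is the start of a ladder of energies for one and the same saddle point. One rung up comes a barrier of 30.2 kcal/mol at ωB97M-V/def2-TZVP//B3LYP-D3(BJ)/def2-SVP in the gas phase, in electronic energy with zero-point energy, above the separated molecules. Next stands a barrier of 29.4 kcal/mol at ωB97M-V/def2-TZVP//B3LYP-D3(BJ)/def2-SVP in the gas phase, in enthalpy, above the separated molecules. The free energy of activation is the difference in Gibbs free energy between the saddle point and its starting point, the quantity that governs the rate constant. The calculation reaches a barrier of 43.8 kcal/mol at ωB97M-V/def2-TZVP//B3LYP-D3(BJ)/def2-SVP in the gas phase, in free energy (harmonic, 1 atm), above the separated molecules. Two further choices apply to this quantity: the treatment of low modes and the standard state. The first alone gives a barrier of 45.0 kcal/mol at ωB97M-V/def2-TZVP//B3LYP-D3(BJ)/def2-SVP in the gas phase, in free energy (low modes after Grimme, 1 atm), above the separated molecules. The second alone gives a barrier of 41.9 kcal/mol at ωB97M-V/def2-TZVP//B3LYP-D3(BJ)/def2-SVP in the gas phase, in free energy (harmonic, 1 M), above the separated molecules. Changing both yields a barrier of 43.1 kcal/mol at ωB97M-V/def2-TZVP//B3LYP-D3(BJ)/def2-SVP in the gas phase, in free energy (low modes after Grimme, 1 M), above the separated molecules.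

Every count so far has started from the separated molecules. The two partners also form a complex at the reactant end of the path, and from that minimum the calculation has a barrier of 34.4 kcal/mol at ωB97M-V/def2-TZVP//B3LYP-D3(BJ)/def2-SVP in the gas phase, in electronic energy, above the complex of the two partners.

The path ends with a -20.9 kcal/mol reaction energy at ωB97M-V/def2-TZVP//B3LYP-D3(BJ)/def2-SVP in the gas phase, in electronic energy, between the minima at the two ends of the path. Beside it stands a -29.7 kcal/mol reaction energy at ωB97M-V/def2-TZVP//B3LYP-D3(BJ)/def2-SVP in the gas phase, in electronic energy, between the separate, relaxed molecules of the two sides. As for the reaction energy, the blind forecast of -22.0 kcal/mol for the reaction energy in electronic energy between the separate, relaxed molecules of the two sides at ωB97M-V/def2-TZVP//B3LYP-D3(BJ)/def2-SVP in the gas phase proved 7.7 kcal/mol too high.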